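`C[CH:2]=[N+:6]=[N-:4].CC[C:1](C)=[S:9]`

The ring of five atoms in which the bonds change, C2, N6, N4, C1 and S9, is assembled from two molecules in `C[CH:2]=[N+:6]=[N-:4].CC[C:1](C)=[S:9]>>CC[C@:1]1(C)[N:4]=[N:6][C@H:2](C)[S:9]1`. As drawn, from left to right, this step is a 1,3-dipolar cycloaddition of a diazo compound to a thiocarbonyl group. On the left stands the diazo compound `C[CH:2]=[N+:6]=[N-:4]`, whose chain runs from C2 through N6, which carries the formal positive charge, to N4, which carries the formal negative charge. C2 bears a methyl group and one hydrogen. Beside it stands the thiocarbonyl compound `CC[C:1](C)=[S:9]`, in which C1 is double-bonded to S9 and bears a methyl group and an ethyl group. On the right stands one neutral molecule, `CC[C@:1]1(C)[N:4]=[N:6][C@H:2](C)[S:9]1`, a five-membered ring holding one sulfur and two nitrogen atoms. Two bonds are new on the product side: C2-S9 forms between the diazo carbon and the sulfur, and N4-C1 forms between the terminal nitrogen and the thiocarbonyl carbon. C2-N6 drops to a single bond, and S9-C1 drops to a single bond. The formal charges on N6 and N4 are gone. C1 and C2 are stereocentres in the product, each with its configuration specified in the drawing. The class is one in which two molecules become one; for both reaction energies the reactant side's energy is taken off the product side's: a difference between the separate, relaxed molecules of the two sides; everything here is at B3LYP-D3(BJ)/def2-SVP in the gas phase, the geometries and harmonic frequencies too. This step has an electronic reaction energy of -34.6 kcal/mol; with zero-point energy it stands at -30.5 kcal/mol: a correction of +4.1 kcal/mol. The correction is a change in zero-point energy, the energy that every vibration keeps even at absolute zero: two molecules end as one, so free motion has turned into further vibrations, and the product side holds more zero-point energy. Whatever the class, over 22,029 computed steps in which two molecules become one, the largest with 28 non-hydrogen atoms, +4.5 kcal/mol is the median correction, and from +3.4 kcal/mol to +5.6 kcal/mol lie four in five; for a similar step of a class not counted here: add 4.5 kcal/mol to its electronic reaction energy; margin 1.1 kcal/mol. That count is mostly of cycloadditions, though, and a whole class of any kind can lie outside its margin. The 71 steps counted for this class have their median correction at +4.0 kcal/mol, and four in five of the corrections lie between +3.4 kcal/mol and +4.7 kcal/mol; the step told here stands inside that range. The reaction energy with zero-point energy of a further step of this class is estimated by its electronic reaction energy plus 4.0 kcal/mol, the margin being 0.7 kcal/mol, as far as that range reaches from the median; a margin here is on the correction alone, not on the reaction energy's own accuracy. Here the rule by the count of molecules yields -30.1 kcal/mol and the calculation -30.5 kcal/mol: a gap of 0.4 kcal/mol, inside that rule's margin of 1.1 kcal/mol. The class's rule yields -34.6 kcal/mol plus 4.0 kcal/mol, that is -30.6 kcal/mol, and leaves 0.1 kcal/mol to the computed -30.5 kcal/mol: inside the class's margin of 0.7 kcal/mol; on this step the class's rule is the closer of the two.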